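What happens when these two molecules meet, and how high is the barrier?

Good question, and the place to start is the drawing. Here is the step: `CC[CH:6]=[N+:8]=[N-:7].CCO[C:5]#[CH:3]>>CCO[C:5]1=[CH:3][N:7]=[N:8][C@H:6]1CC`.

On the left stands `CC[CH:6]=[N+:8]=[N-:7]`. C6 carries an ethyl group and one hydrogen, and it is drawn with a double bond to N8. N8 bears a formal positive charge, and its other neighbour, N7, sits at the end of the chain with a formal negative charge. Beside it stands `CCO[C:5]#[CH:3]`. Its two carbons, C5 and C3, are joined by a triple bond. C5 carries the ethoxy group through its oxygen atom, and C3 carries one hydrogen.

Now read the right side, `CCO[C:5]1=[CH:3][N:7]=[N:8][C@H:6]1CC`. The ethoxy group is still on C5, the ethyl group is still on C6, and C3 still has its hydrogen. C6 now has a bond to C5, and N7 has a bond to C3, so the five atoms C6, N8, N7, C3 and C5 make up a ring. Two bonds form: C6-C5 and N7-C3. C6-N8 drops to a single bond. C5-C3 is drawn triple on the left and double on the right. The formal charges on N8 and N7 are gone from the drawing, and C6 is a stereocentre there.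

The step drawn here, read from left to right, is a 1,3-dipolar cycloaddition of a diazo compound to an alkyne. The path runs in one stage.

Two conventions go with the numbers that come next. Take this one for the energies: what follows is electronic energy at B3LYP-D3(BJ)/def2-SVP in the gas phase, with each barrier counted from the complex of the two partners, wherever nothing else is named. Alongside it, bond orders are Wiberg bond orders in the IAO basis.

Keep your eye on the atoms that must join, C6 with C5 and N7 with C3. 26% into the stretch of the path in which the bonds change, the electronic energy at B3LYP-D3(BJ)/def2-SVP in the gas phase stands at 13.3 kcal/mol above the complex of the two partners; C6-C5 is 2.22 Å long (bond order 0.27), N7-C3 is 2.48 Å long (0.20).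

Where does the transition state lie? The transition state lies at 27% of the stretch of the path in which the bonds change.

How high is the barrier? The calculation gives a barrier that comes to 13.3 kcal/mol in electronic energy above the complex of the two partners at B3LYP-D3(BJ)/def2-SVP in the gas phase. Beside it stands a barrier that comes to 15.1 kcal/mol in electronic energy above the complex of the two partners at ωB97M-V/def2-TZVP//B3LYP-D3(BJ)/def2-SVP in the gas phase.

Is this transition state early or late? Early or late is judged here by the bond orders: on average the two forming bonds have come 24% of their way at the transition state (early under 40%, late over 60%), which makes it early; the place on the way, in per cent of the stretch, is a second measure.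

Now look once more at C6-C5 and N7-C3, down the other side of the barrier. 96% into the stretch of the path in which the bonds change, the electronic energy at B3LYP-D3(BJ)/def2-SVP in the gas phase stands at 49.2 kcal/mol below the complex of the two partners; C6-C5 is 1.53 Å long (bond order 0.96), N7-C3 is 1.58 Å long (1.00). At 96% of that stretch the path is not yet at its end: the energy there lies 12.0 kcal/mol above the minimum at the product end of the path. The step comes with a reaction energy that comes to -61.2 kcal/mol in electronic energy between the minima at the two ends of the path at B3LYP-D3(BJ)/def2-SVP in the gas phase.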